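Notes on this one, starting from the drawing: `O=C(C(F)(F)F)/[CH:9]=[CH:2]\[CH2:8][O:6][C:4]#[N:1]>>O=C(C(F)(F)F)[C@@H:9]([N:1]=[C:4]=[O:6])[CH:2]=[CH2:8]`.

As drawn, from left to right, this step is a [3,3]-sigmatropic rearrangement of an allylic cyanate or thiocyanate to an isocyanate or isothiocyanate.

In the reactant, C9 carries one hydrogen and a ketone carbonyl whose other substituent is a trifluoromethyl group. C9 is double-bonded to C2, which has one hydrogen and connects to the methylene carbon C8. C8 holds O6, and O6 holds the cyano group, with C4 triple-bonded to N1. The reactant is an open chain, with the ketone at the alkene end remote from the oxygen.

The new bond is N1-C9, made by the cyano nitrogen. O6-C8 breaks. C2-C9 drops to a single bond, and C8-C2 rises to a double bond, with C8 now a terminal methylene end. N1-C4 drops from a triple to a double bond, and C4-O6 rises to a double bond, giving the isocyanate group, with C4 double-bonded to both N1 and O6. In the product, C9 is a stereocentre with four different substituents: hydrogen, the ketone carbonyl, the vinyl group through C2, and the isocyanate nitrogen N1.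

As its zero a barrier has the reactant at its lowest located minimum; the barriers told here are electronic energies, all at B3LYP-D3(BJ)/def2-SVP; no structure was relaxed in a solvent model: each such model acts on the gas-phase geometries as they are.

For this step a barrier of 17.9 kcal/mol in a conductor-like polarizable continuum model of acetonitrile stands beside one of 17.3 kcal/mol in the SMD (solvation model based on density) continuum model of acetonitrile; that makes a shift of -0.6 kcal/mol.

With 384 steps of this class counted, the median of the shifts is -0.7 kcal/mol, and -1.3 kcal/mol to -0.3 kcal/mol is the span of eight in ten; this step is one of the counted; it lies within that span.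

Turning to a further step of this class, take 0.7 kcal/mol off its barrier in the conductor-like model of acetonitrile to estimate the one in the SMD model of acetonitrile; the margin that goes with the estimate is 0.6 kcal/mol, the farthest that the span runs from its median; the margin takes up the spread of the shift: how near a continuum model comes to a real solvent is another matter; with 0.6 kcal/mol of margin on 0.7 kcal/mol, eight cases of ten share the sign of the shift, while its size runs from -1.3 kcal/mol to -0.3 kcal/mol.

Worked through for this step, 17.9 kcal/mol less 0.7 kcal/mol equals 17.2 kcal/mol; the calculation in the SMD model of acetonitrile gives 17.3 kcal/mol; the gap, 0.1 kcal/mol, lies inside the margin; without the 0.7 kcal/mol of the rule the gap is 0.6 kcal/mol.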